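As drawn: `[CH:7]#[N+:3][O-:8].c1ccc(/[CH:2]=[N:5]/C2CC2)cc1>>c1ccc([C@H:2]2[O:8][N:3]=[CH:7][N:5]2C2CC2)cc1`. On the left, C7 carries a lone hydrogen and stands at the end of the chain C7, N3, O8, with the formal plus charge on N3 and the formal minus charge on O8. In the imine partner, C2 carries a hydrogen and the phenyl ring, and N5 carries the cyclopropyl group. As drawn, from left to right, this step is a 1,3-dipolar cycloaddition of a nitrile oxide to an imine. Two bonds form, C7-N5 and O8-C2, and they close a five-membered ring of C2, O8, N3, C7 and N5. N5-C2 drops to a single bond, and C7-N3 drops from a triple to a double bond. The phenyl ring stays on C2 and the cyclopropyl group stays on N5, and C2 is drawn as a stereocentre in the product.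

Note to self on where the structures come from: the saddle point and the minima on both sides were optimised at B3LYP-D3(BJ)/def2-SVP. At the saddle point the reacting atoms form a ring of five atoms. Every other level below is a single point on those structures. So there are two open questions. How high is the barrier for this step, and how far does the number shift from one level to the next?

Unless something else is named, an energy here is an electronic energy at B3LYP-D3(BJ)/def2-SVP in the gas phase and a barrier is counted from the separated molecules. The calculation gives a 10.3 kcal/mol barrier in electronic energy above the separated molecules at B3LYP-D3(BJ)/def2-SVP in the gas phase. The step as a whole comes with a -35.2 kcal/mol reaction energy in electronic energy between the separate, relaxed molecules of the two sides at B3LYP-D3(BJ)/def2-SVP in the gas phase.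

Now another functional, with the basis set kept: PBE0-D3(BJ)/def2-SVP. What happens to the barrier there? On the same geometries the calculation has a 10.6 kcal/mol barrier in electronic energy above the separated molecules at PBE0-D3(BJ)/def2-SVP//B3LYP-D3(BJ)/def2-SVP in the gas phase. Beside it stands a -41.8 kcal/mol reaction energy in electronic energy between the separate, relaxed molecules of the two sides at PBE0-D3(BJ)/def2-SVP//B3LYP-D3(BJ)/def2-SVP in the gas phase. From B3LYP-D3(BJ)/def2-SVP to PBE0-D3(BJ)/def2-SVP//B3LYP-D3(BJ)/def2-SVP the barrier, counted from the separated molecules, moves by 0.3 kcal/mol: the two values count as about the same; both barriers are in electronic energy in the gas phase.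

Next the basis set changes, with the functional kept: PBE0-D3(BJ)/def2-TZVP. How high is the barrier now? These structures come out with a 12.2 kcal/mol barrier in electronic energy above the separated molecules at PBE0-D3(BJ)/def2-TZVP//B3LYP-D3(BJ)/def2-SVP in the gas phase. For the two ends of the step, the entry is a -39.4 kcal/mol reaction energy in electronic energy between the separate, relaxed molecules of the two sides at PBE0-D3(BJ)/def2-TZVP//B3LYP-D3(BJ)/def2-SVP in the gas phase. From B3LYP-D3(BJ)/def2-SVP to PBE0-D3(BJ)/def2-TZVP//B3LYP-D3(BJ)/def2-SVP the barrier, counted from the separated molecules, rises by 1.9 kcal/mol; both barriers are in electronic energy in the gas phase.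

The remaining level on these structures is ωB97X-D/6-311+G(d,p), with its own functional and its own basis set. What does the saddle point give there? On those geometries the calculation yields a 13.9 kcal/mol barrier in electronic energy above the separated molecules at ωB97X-D/6-311+G(d,p)//B3LYP-D3(BJ)/def2-SVP in the gas phase. The two ends of the step stand at a -40.1 kcal/mol reaction energy in electronic energy between the separate, relaxed molecules of the two sides at ωB97X-D/6-311+G(d,p)//B3LYP-D3(BJ)/def2-SVP in the gas phase. From B3LYP-D3(BJ)/def2-SVP to ωB97X-D/6-311+G(d,p)//B3LYP-D3(BJ)/def2-SVP the barrier, counted from the separated molecules, rises by 3.6 kcal/mol; both barriers are in electronic energy in the gas phase.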